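Start with the drawn structures: `C(=O)(N[C@H:7]1CC(C(=O)O)=C[C@@H](OC(CC)CC)[C@@H]1NC(C)=O)N.C1(=O)c2ccccc2C([N:9]1[O:3])=O>>C(N[C@H]1[C@@H](C=C(C(=O)O)C[C:7]1NC(=O)N)OC(CC)CC)(C)=O.[OH:3][N:9]1C(c2ccccc2C1=O)=O`. Left of the arrow stand the substrate and the phthalimide oxyl. The substrate is a six-membered carbon ring with one ring double bond, and that double bond carries a carboxylic acid. Around the ring sit an ether oxygen, an acetamido group and a urea nitrogen. C7 bears H7 and the urea nitrogen, and its ring neighbours are a methylene carbon and the carbon with the acetamido group. The phthalimide oxyl has O3 on the imide nitrogen N9, with O3 drawn as the radical centre. In the products the former H7 sits on O3 and C7 is drawn as a carbon radical. C7-H7 breaks and H7-O3 forms.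

Read left to right, the step is a hydrogen atom transfer to the phthalimide N-oxyl radical.

The forecaster was given the drawings, the changing bonds, the method and the questions, but no number. The forecaster reasoned that the lone pair of the urea nitrogen should stabilise the radical at C7, but it thought the urea carbonyl would draw on that lone pair. The forecaster thought the acetamido group would slightly disfavour attack by an electrophilic oxyl radical, but it judged the polar match to be reasonable. The forecaster assumed C7-H7 to be a little stronger than the new oxygen-hydrogen bond or about equal to it, since that new bond should be rather weak. The forecaster concluded that the step should be roughly thermoneutral to mildly uphill. The forecaster pictured a transition state near the middle of the transfer, perhaps slightly late, and it expected H7 to sit closer to O3 than to C7 in absolute distance. The forecaster assumed that a tighter transition state should add only a little entropy cost. The urea and amide groups might stabilise the reactants in the gas phase, and some of that help should be lost at the saddle point.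

The scale is gas-phase free energy (298 K, 1 atm, low modes treated after Grimme), from the partners' complex. Both geometries and energies rest on OrbMol v2 (a neural network potential). The potential approximates ωB97M-V with def2-TZVPD. Every electronic energy carries a correction from a small network taught on similar steps at the potential's target DFT level.

How high is the climb? The transfer costs an activation barrier of 14.5 kcal/mol. The blind forecast of 16.0 kcal/mol for the barrier came out 1.5 kcal/mol too high. Next comes a reaction energy of -1.3 kcal/mol, from the first minimum to the last, where the products lie together as one complex. The start is one located arrangement of the partners, in one conformer, which need not be the lowest.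

Now the geometry. N9-O3 is drawn single on both sides. The computed structures have N9-O3 of length 1.25 Å in the path's first minimum, N9-O3 at 1.32 Å at the saddle point and N9-O3 at 1.36 Å at the end of the path.

On the carbon side, the optimised structures give C7-H7 at 1.10 Å at the path's start and C7-H7 at 1.28 Å at the saddle point. The forecast of 1.30 Å for C7-H7 ended up 0.02 Å too long.

On the oxygen side, the picture has an H7-O3 length of 0.99 Å at the path's end and H7-O3 at 1.29 Å at the saddle point. The guess of 1.22 Å for H7-O3 came out 0.07 Å too short. A hydrogen bond that is not drawn joins the former H7 to a carbonyl oxygen (three bonds from C7) at the end. Not drawn is a hydrogen bond at the saddle point and at the end, from a hydrogen on nitrogen that stays on its atom to a carbonyl oxygen (two bonds from N9). Thermal terms come from the uncorrected potential.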